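Let us start with what is drawn, `N/[C:5](O)=[C:3](\N)N[CH:4]=O`. C5 and C3 share a double bond. C5 carries an amino group and a hydroxyl group. C3 carries an amino group and the nitrogen of a formamide, and that nitrogen leads on to C4, the formyl carbon, which holds a carbonyl oxygen and H4. In the product, `N[C@@H:5](O)[C@:3]1(N)N[C:4]1=O`, C3, the amide nitrogen and C4 make up a three-membered ring, the carbonyl oxygen still sits on C4, and the former H4 now stands on C5.

We can list the changes directly. C3-C4 forms. C4-H4 breaks. C5-H4 forms. C5-C3 drops to a single bond. The reacting atoms C3, C4, H4 and C5 form a ring of four atoms at the transition state.

What would one say with only this drawing in hand? The forecaster reasoned that the amino and hydroxyl groups make the double bond nucleophilic at C3, so that the attack on C4 could start on its own. It reasoned that C5 would then become an electrophilic centre, one that a hydride from C4 would want to reach. The forecaster argued that the ring should close before H4 comes near C5 at all, so the carbon-carbon bond was expected to go ahead of the hydrogen shift. The forecaster thought that the saddle point should sit late, since the carbon-carbon bond would have to be built before the hydride departs, and that the hydrogen transfer would come beyond the saddle as a second stage. For the height, the forecaster pictured a poor amide-type carbonyl partner, a small acyl-bearing ring, a hydride that would travel at a bad angle and no relief for separated charge, and it guessed its barrier from those.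

Now we walk the path, and we need two conventions. On energies: unless something else is named, an energy here is an electronic energy at B3LYP-D3(BJ)/def2-SVP in the gas phase, and a barrier is counted from the minimum at the reactant end of the path. On bonds, by bond order is meant the Wiberg bond order in the IAO basis.

Where does the top of the path lie, and where do the three bonds stand there? We look at H4 between its two carbons and at the distance from C3 to C4: 74% into the stretch of the path in which the bonds change, the electronic energy at B3LYP-D3(BJ)/def2-SVP in the gas phase stands at 91.3 kcal/mol above the minimum at the reactant end of the path; C5-H4 is 1.61 Å long (bond order 0.33), C3-C4 is 1.53 Å long (0.77), C4-H4 is 1.37 Å long (0.48). The blind forecast that the transition state would be late does not hold: judged by how far the bond changes have come, the transition state is central.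

How high is that? The climb comes out as a barrier in electronic energy above the minimum at the reactant end of the path at B3LYP-D3(BJ)/def2-SVP in the gas phase that comes to 91.3 kcal/mol. On the same geometries the second functional gives a barrier in electronic energy above the minimum at the reactant end of the path at ωB97M-V/def2-TZVP//B3LYP-D3(BJ)/def2-SVP in the gas phase that comes to 90.6 kcal/mol. Set against the height, the blind forecast of 44.0 kcal/mol for the barrier in electronic energy above the minimum at the reactant end of the path at B3LYP-D3(BJ)/def2-SVP in the gas phase lies 47.3 kcal/mol under the calculated value.

Next, the sequence of the bonds. C3-C4 reaches half of its change at 42% of the stretch of the path in which the bonds change. C4-H4 reaches half of its change at 75% of that stretch, and C5-H4 reaches half of its change at 79% of that stretch. The blind forecast that C3-C4 would change before C5-H4 along the path holds: along the path C3-C4 changes before C5-H4. For the two bonds to the hydrogen, along the path C4-H4 and C5-H4 change together.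

Does the path pause anywhere between ring closure and hydrogen shift? The blind forecast that the path would run in two stages does not hold: the path runs in one stage.

What remains is the product end of the stretch, where we look at H4 on its new carbon and at the closed ring: 99% into the stretch of the path in which the bonds change, the electronic energy at B3LYP-D3(BJ)/def2-SVP in the gas phase stands at 63.4 kcal/mol above the minimum at the reactant end of the path; C5-H4 is 1.14 Å long (bond order 0.86), C3-C4 is 1.48 Å long (0.87), C4-H4 is 1.88 Å long (0.05).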